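`CC(C)(C)[N:8]=[N+:5]=[N-:3].C1[CH:9]=[CH:7]1>>CC(C)(C)[N:8]1[N:5]=[N:3][C@@H:7]2C[C@H:9]12`

`Fc1ccc([N:8]=[N+:5]=[N-:3])cc1.C1[CH:9]=[CH:7]1>>Fc1ccc([N:8]2[N:5]=[N:3][C@@H:7]3C[C@H:9]23)cc1`

Taken from left to right as drawn, the one reaction is a 1,3-dipolar cycloaddition of an azide to an alkene and so is the other.

The tert-butyl member and the 4-fluorophenyl member have the same alkene on the left-hand side: cyclopropene, a three-membered carbon ring with C9 and C7 joined by a double bond. Beside it stands an organic azide, a chain of three nitrogen atoms in which N8 carries the substituent, N5 a formal positive charge and the terminal N3 a formal negative charge. The right-hand side of each reaction is one molecule, in which a five-membered ring of N8, N5, N3, C7 and C9 shares the C9-C7 bond with the three-membered carbon ring. Two bonds are new on the right-hand side: N8-C9 and N3-C7. N8-N5 drops to a single bond, and C9-C7 drops to a single bond. No pair of bonded atoms comes apart, and the formal charges on N5 and N3 are gone. The changed group is the substituent on N8: tert-butyl in the tert-butyl member, 4-fluorophenyl in the 4-fluorophenyl member. It sits directly on N8, an atom whose bonds change, on each side: on the proximal azide nitrogen on the left, on the ring nitrogen bonded to N5 and C9 on the right. The fluorine atom lies further off, at the para position of the benzene ring.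

Only the kind of energy changes; level and medium stay B3LYP-D3(BJ)/def2-SVP and the gas phase; for both members the reaction energy is taken between the separate, relaxed molecules of the two sides, right-hand side less left-hand side; the four numbers rest on the structures optimised at B3LYP-D3(BJ)/def2-SVP, on which the harmonic frequencies are computed at the same level; lower means further towards the negative; at 1.0 kcal/mol or less apart, two reaction energies are too close to call; the conditions behind a free energy are an ideal gas at 1 atm for each molecule, and 298.15 K; where two molecules become one, the free motion of two is traded for vibration in one, and the entropy so lost puts the reaction energy in free energy above the electronic one.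

For the reaction energy in electronic energy the calculation returns -52.2 kcal/mol for the tert-butyl member and -54.1 kcal/mol for the 4-fluorophenyl member; the 4-fluorophenyl member's reaction energy is the lower of the two, by 1.9 kcal/mol.

Taken in free energy, the reaction energy is -34.4 kcal/mol in the tert-butyl member's case and -36.5 kcal/mol in the 4-fluorophenyl member's; the two differ by 2.1 kcal/mol, with the 4-fluorophenyl member the lower.

On paper, the 4-fluorophenyl member's reaction forwards and the tert-butyl member's backwards add up to an exchange, whose energy is the 4-fluorophenyl member's reaction energy less the tert-butyl member's.

Between electronic energy and free energy the shifts in reaction energy are +17.8 kcal/mol for the tert-butyl member, +17.6 kcal/mol for the 4-fluorophenyl member: the difference goes from -1.9 kcal/mol to -2.1 kcal/mol, a change of 0.2 kcal/mol.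

Within the class (490 counted pairs from 505 reactions), signs aside, the median is 17.6 kcal/mol for a reaction energy's shift and 0.4 kcal/mol for a difference's change, and 0.7 kcal/mol bounds the change in eight pairs out of ten; for the 350 pairs that can be ranked in electronic energy, the ranking in free energy is the same in 320, reversed in 1 and too close to call in 29; that count includes this pair.

If a further pair from the class is to be judged, the difference in electronic energy is kept as the estimate in free energy, with 0.7 kcal/mol either way covering eight cases out of ten; of the 350 ranked pairs the ranking survives in 320; the 0.4 kcal/mol of a difference compares with 17.6 kcal/mol for a reaction energy on its own: at least double; whether the harmonic treatment is right in itself, these counts do not say.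

Carried over unchanged, this pair's difference would be off by 0.2 kcal/mol, within the 0.7 kcal/mol allowed; the 4-fluorophenyl member stays the lower member, in electronic energy and in free energy.

How often such an estimate holds was counted on some computed cases of the class; for further cases it may hold less often.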